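I start from the drawing: `C[C:1](C)(C)[CH:3]1N=C(N)[NH+:4]=[C-:6]1>>C[C:1](C)(C)[c:6]1[nH:4]c(N)n[cH:3]1`. A tert-butyl group sits on C3, and C1 is its central carbon. C3 also carries a hydrogen. Next to C3 stands C6, which bears the formal negative charge. C6 is double-bonded to N4, which bears the formal positive charge and a hydrogen. The ring has five atoms, and an amino group sits on the ring carbon bonded to N4.

Now the product side. The tert-butyl group sits on C6, and C3 keeps its hydrogen. So C1-C3 breaks and C1-C6 forms: the group shifts between two neighbouring ring atoms. C6-C3 rises to a double bond, and N4-C6 drops to a single bond. At the saddle point C1, C3 and C6 make a ring of three atoms, and N4-C6 lies outside it.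

I fix the footing next. The saddle point and the minima on both sides were optimised at B3LYP-D3(BJ)/def2-SVP. Every other level here is a single point on those structures.

Two questions stand open. How high is the barrier for this shift? And how far do the barrier and the reaction energy differ from level to level?

Unless something else is named, an energy here is an electronic energy at B3LYP-D3(BJ)/def2-SVP in the gas phase, and a barrier is counted from the minimum at the reactant end of the path. I begin at the geometry's own level. The calculation finds a barrier in electronic energy above the minimum at the reactant end of the path at B3LYP-D3(BJ)/def2-SVP in the gas phase that comes to 29.8 kcal/mol. The step ends with a -46.4 kcal/mol reaction energy in electronic energy between the minima at the two ends of the path at B3LYP-D3(BJ)/def2-SVP in the gas phase.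

I turn to the first single point. Here I get a barrier in electronic energy above the minimum at the reactant end of the path at M06-2X/def2-TZVP//B3LYP-D3(BJ)/def2-SVP in the gas phase that comes to 29.5 kcal/mol. The step ends with a -45.8 kcal/mol reaction energy in electronic energy between the minima at the two ends of the path at M06-2X/def2-TZVP//B3LYP-D3(BJ)/def2-SVP in the gas phase. Going from B3LYP-D3(BJ)/def2-SVP to M06-2X/def2-TZVP//B3LYP-D3(BJ)/def2-SVP, in electronic energy in the gas phase, moves the barrier, counted from the minimum at the reactant end of the path, by 0.3 kcal/mol, which counts as about the same.

One single point remains. Here I get a barrier in electronic energy above the minimum at the reactant end of the path at ωB97M-V/def2-TZVP//B3LYP-D3(BJ)/def2-SVP in the gas phase that comes to 31.1 kcal/mol. The step ends with a -43.0 kcal/mol reaction energy in electronic energy between the minima at the two ends of the path at ωB97M-V/def2-TZVP//B3LYP-D3(BJ)/def2-SVP in the gas phase. Going from B3LYP-D3(BJ)/def2-SVP to ωB97M-V/def2-TZVP//B3LYP-D3(BJ)/def2-SVP, in electronic energy in the gas phase, raises the barrier, counted from the minimum at the reactant end of the path, by 1.3 kcal/mol.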